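`C[C:8](C)=[CH:5][CH2:4][O:9][S@:6](=O)c1cccc(F)c1>>C[C:8](C)([CH:5]=[CH2:4])[S:6](=O)(c1cccc(F)c1)=[O:9]`

`C[C:8](C)=[CH:5][CH2:4][O:9][S@:6](=O)C1CC1>>C[C:8](C)([CH:5]=[CH2:4])[S:6](=O)(C1CC1)=[O:9]`

As drawn, from left to right, either reaction is a [2,3] rearrangement of an allyl sulfinate to an allyl sulfone.

Both reactions share one reacting framework. A methylene carbon, C4, is bound to O9 and to the alkene carbon C5, and C5 is double-bonded to C8, which carries two methyl groups. O9 links this allyl unit to S6, the sulfur atom of the sulfinate, and S6 also bears a second oxygen through a double bond. Each reactant is drawn with a defined configuration at S6. In both reactions, C8-S6 forms and C4-O9 breaks. As drawn, C8-C5 drops to a single bond, C5-C4 rises to a double bond and O9-S6 rises to a double bond. The reacting atoms C8, C5, C4, O9 and S6 form a ring of five atoms at the transition state. The one group that is changed stands directly on S6, an atom that gains a bond. In the 3-fluorophenyl member, S6 carries a benzene ring with a fluorine atom meta to the carbon attached to sulfur. In the cyclopropyl member, S6 carries a ring of three carbon atoms, attached through one of them. Each product is an allyl sulfone: S6 bears two oxygens, the changed group and C8, and C8 bears two methyl groups and a vinyl group made up of C5 and C4.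

Both levels use one set of geometries, optimised at B3LYP-D3(BJ)/def2-SVP; the two barriers have the same kind of zero: the reactant at its lowest located minimum; a gap is called only where it is larger than 1.0 kcal/mol; electronic energy and the gas phase apply to every barrier here. At B3LYP-D3(BJ)/def2-SVP the barrier is 35.7 kcal/mol for the 3-fluorophenyl member and 32.1 kcal/mol for the cyclopropyl member; the cyclopropyl member's is the lower by 3.6 kcal/mol. The 3-fluorophenyl member comes to a barrier of 35.8 kcal/mol at ωB97M-V/def2-TZVP, the cyclopropyl member to one of 33.6 kcal/mol, a gap of 2.2 kcal/mol with the cyclopropyl member as the lower. The 3-fluorophenyl member's barrier moves by +0.1 kcal/mol from B3LYP-D3(BJ)/def2-SVP to ωB97M-V/def2-TZVP, the cyclopropyl member's by +1.5 kcal/mol; the gap, the cyclopropyl member's barrier less the 3-fluorophenyl member's, goes from -3.6 kcal/mol to -2.2 kcal/mol: a move of 1.4 kcal/mol. For the 69 pairs counted in this class, which 54 reactions make up, a gap moves by 0.5 kcal/mol in the median where a barrier moves by 1.2 kcal/mol (sizes alone), and by 0.9 kcal/mol or less in eight pairs of ten; where the gap is called at B3LYP-D3(BJ)/def2-SVP, in 43 pairs, the order holds at ωB97M-V/def2-TZVP in 36, turns in none and is too close to call in 7; this pair is among those counted. When a further pair of the class is taken up, the gap at ωB97M-V/def2-TZVP is usually found within 0.9 kcal/mol of the gap at B3LYP-D3(BJ)/def2-SVP; against a gap's 0.5 kcal/mol, a barrier's own median move is 1.2 kcal/mol: twice as much or more; what is counted is what the change of level does to a pair's gap, not the error of either level. This pair's gap moves by 1.4 kcal/mol, beyond the allowance of 0.9 kcal/mol; and the order stands: the lower barrier is the cyclopropyl member's at B3LYP-D3(BJ)/def2-SVP and at ωB97M-V/def2-TZVP.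

How often such an estimate holds was counted on some computed cases of the class; for further cases it may hold less often.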